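`CCC(C)(C)[C:7]#[CH:6].C[B:4](Cl)[Cl:2]`

The two ends of the alkyne differ as drawn: C6 is a terminal carbon with one hydrogen, while C7 carries a quaternary carbon bearing two methyl groups and an ethyl group. In the boron compound, B4 holds a methyl group and two chlorines, one of them Cl2. The step as drawn is `CCC(C)(C)[C:7]#[CH:6].C[B:4](Cl)[Cl:2]>>CCC(C)(C)/[C:7](=[CH:6]/[Cl:2])[B:4](C)Cl`. The step drawn here, read from left to right, is a haloboration of an alkyne, boron and the halogen adding to one side over four centres. Reading the two sides, C7-B4 forms, C6-Cl2 forms and B4-Cl2 breaks, while C7-C6 is drawn triple on the left and double on the right. The methyl group and the remaining chlorine stay on B4, so the boron atom ends up on C7 beside the quaternary carbon, and Cl2 ends up on the terminal carbon beside its hydrogen.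

The saddle point and the minima on both sides were optimised at B3LYP-D3(BJ)/def2-SVP, and every further level is a single point on those geometries. How high is the barrier at the level of the optimisation? What does each of the other levels give for this saddle point? And how far does each of those values lie from the first one?

Unless something else is named, barriers are counted from the separated molecules and given in electronic energy, in the gas phase, at B3LYP-D3(BJ)/def2-SVP. For the level of the optimisation, the calculation finds a barrier of 15.2 kcal/mol in electronic energy above the separated molecules at B3LYP-D3(BJ)/def2-SVP in the gas phase. The first of the single points yields a barrier of 25.4 kcal/mol in electronic energy above the separated molecules at B3LYP/def2-SVP//B3LYP-D3(BJ)/def2-SVP in the gas phase. The second brings a barrier of 17.4 kcal/mol in electronic energy above the separated molecules at M06-2X/6-31G(d)//B3LYP-D3(BJ)/def2-SVP in the gas phase. The third comes out with a barrier of 15.9 kcal/mol in electronic energy above the separated molecules at PBE0-D3(BJ)/def2-TZVP//B3LYP-D3(BJ)/def2-SVP in the gas phase.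

Now the two ends of the step, the product set against the reactants. For the level of the optimisation, the step has a reaction energy that comes to -15.5 kcal/mol in electronic energy between the separate, relaxed molecules of the two sides at B3LYP-D3(BJ)/def2-SVP in the gas phase. The first single point gives it a reaction energy that comes to -5.8 kcal/mol in electronic energy between the separate, relaxed molecules of the two sides at B3LYP/def2-SVP//B3LYP-D3(BJ)/def2-SVP in the gas phase. The second assigns a reaction energy that comes to -14.9 kcal/mol in electronic energy between the separate, relaxed molecules of the two sides at M06-2X/6-31G(d)//B3LYP-D3(BJ)/def2-SVP in the gas phase. The third yields a reaction energy that comes to -15.9 kcal/mol in electronic energy between the separate, relaxed molecules of the two sides at PBE0-D3(BJ)/def2-TZVP//B3LYP-D3(BJ)/def2-SVP in the gas phase.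

There remains the distance of each barrier from the value at the level of the optimisation, taken in the same sequence. Going from B3LYP-D3(BJ)/def2-SVP to B3LYP/def2-SVP//B3LYP-D3(BJ)/def2-SVP, in electronic energy in the gas phase, raises the barrier, counted from the separated molecules, by 10.2 kcal/mol. For the second single point, going from B3LYP-D3(BJ)/def2-SVP to M06-2X/6-31G(d)//B3LYP-D3(BJ)/def2-SVP, in electronic energy in the gas phase, raises the barrier, counted from the separated molecules, by 2.2 kcal/mol. For the third, going from B3LYP-D3(BJ)/def2-SVP to PBE0-D3(BJ)/def2-TZVP//B3LYP-D3(BJ)/def2-SVP, in electronic energy in the gas phase, moves the barrier, counted from the separated molecules, by 0.7 kcal/mol: the two values count as about the same.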